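One bond has to be made and one broken in this reaction, and the labels on the drawn structures name them: `C[C@:3]1([CH:9]=O)[CH:6]=[CH:5][CH:7]=[C:4]1c1ccc(Cl)cc1>>C[C:3]1=[C:4](c2ccc(Cl)cc2)[CH:7]=[CH:5][C@@H:6]1[CH:9]=O`. As drawn, from left to right, this step is a [1,5]-sigmatropic shift of an acyl group around a cyclopentadiene ring. The bond to be made is C9-C6 and the bond to be broken is C9-C3, and C9 is the carbon of the aldehyde group on both sides of the arrow. The reactant `C[C@:3]1([CH:9]=O)[CH:6]=[CH:5][CH:7]=[C:4]1c1ccc(Cl)cc1` is a cyclopentadiene, a five-membered carbon ring of C3, C6, C5, C7 and C4. C3 is its one saturated ring carbon. It is quaternary: it bears a methyl group and the aldehyde group, and its two ring neighbours are C4 and C6. The ring double bonds are C6-C5 and C7-C4, joined through the single bond C5-C7. C6, C5 and C7 each carry one hydrogen, and C4 carries a para-chlorophenyl group. The aldehyde group therefore starts on the carbon between an aryl-bearing ring carbon and a hydrogen-bearing one, and C9 ends up on the hydrogen-bearing neighbour, C6. Around the ring, C3-C4 rises to a double bond and C5-C7 rises to a double bond, while C6-C5 drops to a single bond and C7-C4 drops to a single bond. The product `C[C:3]1=[C:4](c2ccc(Cl)cc2)[CH:7]=[CH:5][C@@H:6]1[CH:9]=O` has its new double bonds at C3-C4 and C5-C7, with the methyl group on C3 and the para-chlorophenyl group on C4. Its saturated ring carbon is C6, which bears a hydrogen and the aldehyde group. The stereocentre is drawn at C3 in the reactant and at C6 in the product. Both barriers are electronic energies in the gas phase, counted from the reactant at its lowest located minimum, on geometries from B3LYP-D3(BJ)/def2-SVP. This step's barrier reads 14.0 kcal/mol at B3LYP/def2-SVP and 15.3 kcal/mol at B3LYP-D3(BJ)/def2-SVP, a move by +1.3 kcal/mol. The class's own record, 60 steps computed alike: a median move of +0.3 kcal/mol, eight of ten from -0.4 kcal/mol to +1.2 kcal/mol: this step lies over the upper end of that span. Between B3LYP/def2-SVP and B3LYP-D3(BJ)/def2-SVP the class's median move is small, +0.3 kcal/mol: on a next step of this class computed alike it is the allowance that counts: 0.9 kcal/mol around the barrier at B3LYP/def2-SVP with the median added, as in eight of ten or more of these steps. This step's own sum, 14.3 kcal/mol, misses its barrier at B3LYP-D3(BJ)/def2-SVP by 1.0 kcal/mol: more than the allowance.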